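As drawn, the three-atom partner `[CH:5]#[N+:1][CH2-:3]` has a carbon at each end of a central, positively charged N1. C5 is a methine tied to N1 by a triple bond, and C3 is a methylene that carries the formal negative charge. The alkene `[CH2:2]=[C:9](C)N(C)C(C)=O` is unsymmetrical. Its terminal carbon C2 is a methylene, while C9 bears a methyl group and a nitrogen, and that nitrogen in turn carries a methyl group and an acetyl group.

Two bonds form between these partners, one at each alkene carbon, and two orientations are open. Path 1, `[CH:5]#[N+:1][CH2-:3].CC(=O)N(C)[C:9](C)=[CH2:2]>>CC(=O)N(C)[C@@:9]1(C)[CH2:3][N:1]=[CH:5][CH2:2]1`, joins C5 to C2 and C3 to C9. Path 2, `[CH:5]#[N+:1][CH2-:3].CC(=O)N(C)[C:9](C)=[CH2:2]>>CC(=O)N(C)[C@:9]1(C)[CH:5]=[N:1][CH2:3][CH2:2]1`, joins C5 to C9 and C3 to C2. Each product as drawn holds a five-membered ring. The two products differ in what stands next to C9: on path 1 its ring neighbours are the methylene carbons C3 and C2, and on path 2 they are the methine C5 and the methylene C2.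

The forecaster reasoned that the lone pair of the nitrogen on C9 would push electron density onto C2. It judged that C2 would be the nucleophilic end of the alkene and that C9 would best accommodate positive charge. The forecaster reasoned that C5 would be the electrophilic end of the three-atom partner and that C3 would be its nucleophilic end, which is probably mistaken, since the nucleophilic end of this nitrile ylide is usually taken to be C5. The filled orbital of the alkene and the empty orbital of the partner were thought to control the encounter, and that pairing would, on the forecaster's assignment of the ends, bring C5 to C2. On that same assignment, path 2 would bring nucleophilic C3 to nucleophilic C2, a mismatch in the forecaster's view. The forecaster expected that path 1 would have the lower barrier.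

What follows is electronic energy at ωB97M-V/def2-TZVP on geometries from B3LYP-D3(BJ)/def2-SVP in the gas phase wherever nothing else is named, with each barrier counted from the separated molecules. The blind forecast that path 1 would have the lower barrier does not hold: the barrier in electronic energy above the separated molecules at ωB97M-V/def2-TZVP//B3LYP-D3(BJ)/def2-SVP in the gas phase on path 2, 10.6 kcal/mol, and that on path 1, 11.0 kcal/mol, are about the same.

The saddle points themselves come next. By bond order is meant the Wiberg bond order in the IAO basis, at B3LYP-D3(BJ)/def2-SVP. Take path 1, with its two new contacts at the alkene carbons. C5-C2 at the transition state of path 1, 2.31 Å, is shorter than C3-C9, 2.53 Å. In terms of bond order, C5-C2 stands at 30% of its change in bond order at the transition state of path 1, and C3-C9 stands at 25% of its change in bond order. Read against each other, C5-C2 and C3-C9 are about equally far along at the transition state of path 1.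

Path 2 brings the same four carbons into the other pairing. C3-C2 at the transition state of path 2, 2.36 Å, is shorter than C5-C9, 2.48 Å. Here too the bond orders can be read, and C5-C9 stands at 24% of its change in bond order at the transition state of path 2, while C3-C2 stands at 29% of its change in bond order. Read the same way, C3-C2 and C5-C9 are about equally far along at the transition state of path 2. As to position along the way to product, the transition state is early in both paths.

With both saddle points in view, the barrier in electronic energy above the separated molecules at ωB97M-V/def2-TZVP//B3LYP-D3(BJ)/def2-SVP in the gas phase of path 1 and that of path 2 lie 0.4 kcal/mol apart, which counts as about the same. Path 2 and path 1 lie too close to name a winner. A second pair of barriers comes from the method that supplied the geometries. The barrier in electronic energy above the separated molecules at B3LYP-D3(BJ)/def2-SVP in the gas phase on path 2, 7.8 kcal/mol, and that on path 1, 7.8 kcal/mol, are about the same. What remains is the energy of the two ring products. The reaction energy in electronic energy between the separate, relaxed molecules of the two sides at ωB97M-V/def2-TZVP//B3LYP-D3(BJ)/def2-SVP in the gas phase on path 1, -72.9 kcal/mol, is lower than that on path 2, -71.2 kcal/mol.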